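`Clc1ccccc1[C:1]1(c2ccccc2Cl)[N:8]=[N:9][CH2:4][S:5]1`

Two chlorophenyl groups sit on C1 and two hydrogens on C4 in the reaction as drawn: `Clc1ccccc1[C:1]1(c2ccccc2Cl)[N:8]=[N:9][CH2:4][S:5]1>>Clc1ccccc1[C-:1](c1ccccc1Cl)[S+:5]=[CH2:4].[N:8]#[N:9]`. As drawn, from left to right, this step is a loss of dinitrogen from a 2,5-dihydro-1,3,4-thiadiazole to a reactive thiocarbonyl ylide, which goes on to a thiirane in the Barton-Kellogg olefination. The reactant `Clc1ccccc1[C:1]1(c2ccccc2Cl)[N:8]=[N:9][CH2:4][S:5]1` is a five-membered ring of two carbons, two nitrogens and one sulfur. In it, C1 is bonded to N8, to S5 and to the two aryl groups; N8 is double-bonded to N9; N9 is bonded to C4; and C4 is bonded to S5. C4 is a methylene carbon between N9 and S5. Each chlorophenyl group has its chlorine on the ring carbon next to the point of attachment to C1, and the two groups are alike as drawn. The product side holds two separate molecules. One is dinitrogen, `[N:8]#[N:9]`, built from N8 and N9, and neither nitrogen has any other partner. The other is `[CH2:4]=[S+:5][C-:1](c1ccccc1Cl)c1ccccc1Cl`, an open chain that runs from C1 through S5 to C4. On this side, C1 has three bonded partners: S5 and the two aryl groups. C1 carries a formal negative charge and S5 a formal positive charge, and the molecule as a whole is neutral. Two bonds break: C4-N9 and N8-C1. C4-S5 rises to a double bond. N9-N8 is drawn double in the reactant and triple in the product. No bond joins two atoms that were apart in the reactant. Reaction energies are differences between the separate, relaxed molecules of the two sides; only the level of the energy changes: the geometries are those of B3LYP-D3(BJ)/def2-SVP; electronic energies in the gas phase are used throughout. The reaction energy of this step is 0.4 kcal/mol at B3LYP-D3(BJ)/def2-SVP, -10.3 kcal/mol at B3LYP-D3(BJ)/def2-TZVP: the reaction energy shifts by -10.7 kcal/mol; the two levels give the reaction energy opposite signs. Within the class, over 31 counted steps, the shift has a median of -9.8 kcal/mol, eight of ten from -10.9 kcal/mol to -8.9 kcal/mol; this step is among those counted and lies inside that span. On a further step of the class, the estimate of the reaction energy at B3LYP-D3(BJ)/def2-TZVP is the value at B3LYP-D3(BJ)/def2-SVP less 9.8 kcal/mol, give or take 1.1 kcal/mol, as far as that span reaches from the median; that margin is on the change of level alone. This step by the rule: 0.4 kcal/mol less 9.8 kcal/mol comes to -9.4 kcal/mol, where B3LYP-D3(BJ)/def2-TZVP gives -10.3 kcal/mol; 0.9 kcal/mol apart, inside the margin.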